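Which bonds have to be made and which broken in `[CH:4]#[N+:6][O-:1].O=C(Oc1ccccc1)[CH:5]=[CH2:3]>>O=C(Oc1ccccc1)[C@@H:5]1[CH:4]=[N:6][O:1][CH2:3]1`? The step drawn here, read from left to right, is a 1,3-dipolar cycloaddition of a nitrile oxide to an alkene. Two bonds form, C4-C5 and O1-C3, and no bond breaks outright. What does each molecule bring to them? One molecule is a nitrile oxide with three heavy atoms in a row: C4, N6 and O1. You see a hydrogen on C4, a triple bond from C4 to N6 and a single bond from N6 to O1. The formal positive charge stands on N6, the formal negative charge on O1. The other molecule is phenyl acrylate. Its carbon-carbon double bond joins C3 and C5. C3 is a methylene end with two hydrogens. C5 bears one hydrogen and the ester group, and the single-bonded oxygen of that ester carries a phenyl ring. Which ends meet? C4, the carbon of the nitrile oxide, attaches to C5, the carbon bearing the ester group, and O1 attaches to the methylene end C3. Now look at the multiple bonds. C4-N6 drops to a double bond, and C5-C3 drops to a single bond. The ester group and its phenyl ring stay on C5, outside these changes as drawn. At the saddle point the reacting atoms form a ring of five atoms, and the ester's carbonyl group is s-trans to the reacting C5-C3 double bond. What is new in the product? It holds a new ring of five atoms, drawn with no formal charges, in which C4 keeps its hydrogen and C5 is a stereocentre drawn with one configuration. Barriers from the separated molecules, in electronic energy, in the gas phase, on geometries optimised at B3LYP-D3(BJ)/def2-SVP. Between B3LYP-D3(BJ)/def2-SVP and B3LYP-D3(BJ)/def2-TZVP this step's barrier moves by +1.9 kcal/mol: from 8.6 kcal/mol to 10.5 kcal/mol. Eight of ten of the 1,453 steps of its class computed alike show a move between +2.1 kcal/mol and +4.0 kcal/mol, with a median of +2.9 kcal/mol: this step lies under the lower end of that span. The barrier at B3LYP-D3(BJ)/def2-SVP with the class's median added came within 1.1 kcal/mol of the barrier at B3LYP-D3(BJ)/def2-TZVP in eight of ten or more of these steps: allow for as much on a next step of the class. Tried on this step: 11.5 kcal/mol expected, 10.5 kcal/mol found at B3LYP-D3(BJ)/def2-TZVP: off by 1.0 kcal/mol, inside the allowance.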